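I start with the ring: `N#C[C:8]1=[C:3](C(F)F)[O:9][C:7](=[O:10])[C:2]1=[O:1]`. It has five atoms, four carbons and one oxygen. C8 carries the cyano group. C3 carries the difluoromethyl group and is double-bonded to C8. O9 links C3 to C7. C7 is a carbonyl carbon with O10 on it, and it sits between O9 and C2. C2 is also a carbonyl carbon, bonded to O1 and to C8. So C7 has two ring bonds, one to O9 and one to C2.

Now the whole change: `N#C[C:8]1=[C:3](C(F)F)[O:9][C:7](=[O:10])[C:2]1=[O:1]>>N#C[C:8]([C:3](C(F)F)=[O:9])=[C:2]=[O:1].[C-:7]#[O+:10]`. The step drawn here, read from left to right, is a loss of carbon monoxide from a furan-2,3-dione to an alpha-oxoketene.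

Two bonds break, O9-C7 and C7-C2. C7 leaves with O10 as `[C-]#[O+]`, and C7-O10 rises to a triple bond. The ring is open then, and `N#C[C:8](=[C:2]=[O:1])[C:3](=[O:9])C(F)F` remains. I redraw what stays. O9-C3 rises to a double bond. C8-C3 drops to a single bond. C2-C8 rises to a double bond. C2 now has double bonds on both sides, to C8 and to O1.

The drawing is settled. The climb is still open. How high is it? And what does that number become when I change the kind of energy, the level, the medium?

I fix my terms: unless something else is named, an energy here is an electronic energy at ωB97M-V/def2-TZVP on geometries from B3LYP-D3(BJ)/def2-SVP in the gas phase and a barrier is counted from the minimum at the reactant end of the path. I begin with the bare electronic energy. The calculation finds a barrier that comes to 23.5 kcal/mol above the minimum at the reactant end of the path, in electronic energy at ωB97M-V/def2-TZVP//B3LYP-D3(BJ)/def2-SVP in the gas phase.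

I move on one kind at a time. Zero-point energy comes next, and I write down a barrier that comes to 20.9 kcal/mol above the minimum at the reactant end of the path, in electronic energy with zero-point energy at ωB97M-V/def2-TZVP//B3LYP-D3(BJ)/def2-SVP in the gas phase. Enthalpy is my next stop, with a barrier that comes to 21.6 kcal/mol above the minimum at the reactant end of the path, in enthalpy at ωB97M-V/def2-TZVP//B3LYP-D3(BJ)/def2-SVP in the gas phase.

The free energy of activation is the difference in Gibbs energy between the saddle point and the reactant minimum at a given temperature and standard state, the quantity that enters the rate in transition state theory.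

With harmonic modes I note a barrier that comes to 19.8 kcal/mol above the minimum at the reactant end of the path, in free energy (harmonic, 1 atm) at ωB97M-V/def2-TZVP//B3LYP-D3(BJ)/def2-SVP in the gas phase. The low-mode treatment brings a barrier that comes to 20.1 kcal/mol above the minimum at the reactant end of the path, in free energy (low modes after Grimme, 1 atm) at ωB97M-V/def2-TZVP//B3LYP-D3(BJ)/def2-SVP in the gas phase. Now the standard state. For the harmonic case I have a barrier that comes to 19.8 kcal/mol above the minimum at the reactant end of the path, in free energy (harmonic, 1 M) at ωB97M-V/def2-TZVP//B3LYP-D3(BJ)/def2-SVP in the gas phase. For the low-mode case I have a barrier that comes to 20.1 kcal/mol above the minimum at the reactant end of the path, in free energy (low modes after Grimme, 1 M) at ωB97M-V/def2-TZVP//B3LYP-D3(BJ)/def2-SVP in the gas phase.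

Next I hold the geometries fixed and swap the level. One set of structures, the saddle point and the minima on both sides as optimised at B3LYP-D3(BJ)/def2-SVP, gives a barrier in electronic energy above the minimum at the reactant end of the path in the gas phase of 24.7 kcal/mol at B3LYP-D3(BJ)/def2-SVP, 23.8 kcal/mol at B3LYP/6-31G(d), 20.8 kcal/mol at B3LYP-D3(BJ)/def2-TZVP, 26.0 kcal/mol at M06-2X/6-31G(d) and 23.5 kcal/mol at ωB97M-V/def2-TZVP. I take each one against the geometry's own level. Going from B3LYP-D3(BJ)/def2-SVP to B3LYP/6-31G(d)//B3LYP-D3(BJ)/def2-SVP, in electronic energy in the gas phase, moves the barrier, counted from the minimum at the reactant end of the path, by 0.9 kcal/mol: the two values count as about the same. Going from B3LYP-D3(BJ)/def2-SVP to B3LYP-D3(BJ)/def2-TZVP//B3LYP-D3(BJ)/def2-SVP, in electronic energy in the gas phase, lowers the barrier, counted from the minimum at the reactant end of the path, by 3.9 kcal/mol. Going from B3LYP-D3(BJ)/def2-SVP to M06-2X/6-31G(d)//B3LYP-D3(BJ)/def2-SVP, in electronic energy in the gas phase, raises the barrier, counted from the minimum at the reactant end of the path, by 1.3 kcal/mol.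

Last comes the medium. At B3LYP-D3(BJ)/def2-SVP, in electronic energy, a conductor-like polarizable continuum model of toluene in place of the gas phase raises the barrier, counted from the minimum at the reactant end of the path, by 1.2 kcal/mol. At B3LYP-D3(BJ)/def2-SVP, in electronic energy, the SMD (solvation model based on density) continuum model of toluene in place of the gas phase raises the barrier, counted from the minimum at the reactant end of the path, by 2.4 kcal/mol. At B3LYP-D3(BJ)/def2-SVP, in electronic energy, a conductor-like polarizable continuum model of acetonitrile in place of the gas phase raises the barrier, counted from the minimum at the reactant end of the path, by 2.2 kcal/mol. At B3LYP-D3(BJ)/def2-SVP, in electronic energy, the SMD (solvation model based on density) continuum model of acetonitrile in place of the gas phase raises the barrier, counted from the minimum at the reactant end of the path, by 4.0 kcal/mol.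

I finish where the step leads. The path carries a reaction energy of 8.5 kcal/mol between the minima at the two ends of the path, in electronic energy at ωB97M-V/def2-TZVP//B3LYP-D3(BJ)/def2-SVP in the gas phase. It also carries a reaction energy of 15.8 kcal/mol between the minima at the two ends of the path, in electronic energy at B3LYP-D3(BJ)/def2-SVP in the gas phase.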